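`C/[N:4]=[C:5](\C)[O:1][C:7](=O)c1ccoc1`

Methyl groups sit on N4 and on C5, O1 links C5 to the carbonyl carbon C7, and a furan ring stands on C7: `C/[N:4]=[C:5](\C)[O:1][C:7](=O)c1ccoc1>>C[N:4]([C:5](C)=[O:1])[C:7](=O)c1ccoc1`. As drawn, from left to right, this step is a Mumm rearrangement.

What does the reactant hold at its reacting atoms? N4 is doubly bonded to C5, and its one other bond goes to its methyl group. C5 bears N4, O1 and a methyl group, and carries no hydrogen. O1 has two single bonds, to C5 and to C7. C7 bears O1, its own carbonyl oxygen and a carbon of the furan ring. The molecule is neutral, with no formal charge on any atom. Its one ring is the furan, five atoms with one oxygen among them, and the ring carbon bonded to C7 is separated from that ring oxygen by one further ring carbon.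

Which bonds change? One bond forms and one breaks. N4-C7 forms, joining two atoms that are unbonded in the reactant. O1-C7 breaks. C5-O1 rises to a double bond, and C5-N4 drops to a single bond. Every bond of the furan ring and every bond to hydrogen is the same on both sides of the arrow.

What is new in the product? N4 now bears three carbon substituents: its methyl group and the two carbonyl carbons C5 and C7. O1 is the carbonyl oxygen of C5, which keeps its methyl group. C7 keeps its carbonyl oxygen and the furan ring.

Counted from the reactant at its lowest located minimum: electronic energies, gas phase, geometries from B3LYP-D3(BJ)/def2-SVP throughout. At B3LYP-D3(BJ)/def2-SVP this step's barrier is 21.7 kcal/mol, at ωB97M-V/def2-TZVP 23.0 kcal/mol: a move by +1.3 kcal/mol. Its class, 96 steps computed alike, has a median of +1.9 kcal/mol for that change, with eight of ten from +0.8 kcal/mol to +2.7 kcal/mol: this step lies inside that span. The barrier at B3LYP-D3(BJ)/def2-SVP with the class's median added came within 1.1 kcal/mol of the barrier at ωB97M-V/def2-TZVP in eight of ten or more of these steps: allow for as much on a next step of the class. This step's own sum, 23.6 kcal/mol, misses its barrier at ωB97M-V/def2-TZVP by 0.6 kcal/mol: within the allowance; with nothing added the two barriers lie 1.3 kcal/mol apart; this step is one of the 96 steps counted.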